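What happens to the bonds when this bicyclic acetate gives up its nitrogen, and how high is the barrier for that step?

Start by reading the groups off the structures in `CC(=O)O[C@H]1C[C@H:6]2[N:2]=[N:3][C@@H:4]1[CH:9]=[N:7]2>>CC(=O)O[C@H]1C[CH:6]=[N:7][CH:9]=[CH:4]1.[N:3]#[N:2]`: the acetate ester group sits on a ring carbon bonded directly to C4, and a methylene group stands between that carbon and C6.

The step drawn here, read from left to right, is a retro-Diels-Alder loss of dinitrogen from the bicyclic adduct of an azine and an alkene.

Now take the reactant atom by atom. Its two bridgeheads are C4 and C6, and each bears one hydrogen. Three bridges of two atoms join them. The first bridge is the nitrogen pair, drawn with a double bond between N3 and N2, with N3 on C4 and N2 on C6. Neither nitrogen bears a hydrogen or any other group. The second bridge holds C9, which is attached to C4 and bears one hydrogen, and N7, which is attached to C6 and bears no hydrogen. A double bond joins these two atoms. The third bridge is the saturated pair already met: the carbon with the ester group on C4 and the methylene carbon on C6. Any two of the bridges, with the bridgeheads, make a six-membered ring.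

Two bonds break in this step, C4-N3 and N2-C6, and no bond forms between atoms that were unbonded. The nitrogen pair leaves the ring system, and N3-N2 rises to a triple bond in `N#N`. In the bridge of C9 and N7, N7-C9 drops to a single bond. No bond at the ester group or at the methylene carbon changes.

The organic product `CC(=O)O[C@@H]1[CH:4]=[CH:9][N:7]=[CH:6]C1` is a single six-membered ring. Its new double bonds are C4-C9 and C6-N7, and C4 and C6 each keep their one hydrogen. The carbon with the ester group is the one stereocentre in this product.

B3LYP-D3(BJ)/def2-SVP for energies, geometries and harmonic frequencies alike, an ideal gas at 298.15 K and 1 atm; in this class one molecule passes through the saddle point, and barriers count from the reactant at its lowest located minimum.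

A Gibbs free energy of activation adds to the electronic barrier the changes in zero-point energy, thermal enthalpy and, times minus the temperature, entropy.

This reaction's barrier: 6.9 kcal/mol in electronic energy, 4.6 kcal/mol in free energy; the correction is -2.3 kcal/mol.

The entropy term alone comes to -0.6 kcal/mol: a single molecule keeps its translation and nearly all its rotation on the way to the saddle point.

Over 214 counted reactions of the class: a median of -2.2 kcal/mol, -2.4 kcal/mol to -1.9 kcal/mol for four in five; here it lies inside that range.

Among these reactions a correction of -2.2 kcal/mol brought the electronic barrier to the one in free energy, within a margin of 0.3 kcal/mol, in at least four cases in five.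

For this reaction the median correction gives 4.7 kcal/mol, the computed barrier 4.6 kcal/mol: a gap of 0.1 kcal/mol, inside the margin.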